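Have the two molecules in front of you, and start with what the drawing tells you. On the left stands `O=C(c1ccc([C:6]#[N+:8][S-:9])cc1)C(F)(F)F`. Look at C6: it carries a benzene ring, and the opposite position on that ring bears a carbonyl group with a trifluoromethyl group on it. C6 is joined by a triple bond to N8, which carries a formal plus charge, and next to N8 stands S9 with a formal minus charge. The other molecule is `Cl[C:7]#[CH:2]`: C7 bears the chlorine atom, C2 bears the hydrogen atom, and a triple bond joins the two carbons. So keep these in mind: the benzene ring on C6, chlorine on C7, hydrogen on C2.

Written out, the reaction is `O=C(c1ccc([C:6]#[N+:8][S-:9])cc1)C(F)(F)F.Cl[C:7]#[CH:2]>>O=C(c1ccc(-[c:6]2[n:8][s:9][cH:2][c:7]2Cl)cc1)C(F)(F)F`. As drawn, from left to right, this step is a 1,3-dipolar cycloaddition of a nitrile sulfide to an alkyne.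

Now read the right-hand side with me. The product holds a five-membered ring with one nitrogen atom and one sulfur atom in it, and the benzene ring hangs on that new ring. Two new bonds close it, C6-C7 and S9-C2. You see C6-N8 and C7-C2 drawn as triple bonds on the left, and on the right both are bonds of the ring. The chlorine stays on C7, so it sits next to the carbon that bears the benzene ring. The carbonyl group and its trifluoromethyl group take no part in the bonds as drawn.

Two conventions, so that you can follow the numbers. Barriers are counted from the complex of the two partners; unless something else is named they are given in electronic energy, in the gas phase, at B3LYP-D3(BJ)/def2-SVP. By bond order is meant the Wiberg bond order in the IAO basis.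

Keep your eye on C6 and C7, and on S9 and C2. In the calculation, 1% into the stretch of the path in which the bonds change, the electronic energy at B3LYP-D3(BJ)/def2-SVP in the gas phase stands at 10.8 kcal/mol above the complex of the two partners; C6-C7 is 2.71 Å long (bond order 0.05), S9-C2 is 2.85 Å long (0.08).

Where does the transition state lie? The transition state lies at 23% of the stretch of the path in which the bonds change. Judged by how far the bond changes have come, the transition state is early. The path has a single stage.

How high is that saddle point? The calculation finds a barrier in electronic energy above the complex of the two partners at B3LYP-D3(BJ)/def2-SVP in the gas phase that comes to 15.6 kcal/mol. Beside it stands a barrier in electronic energy above the complex of the two partners at ωB97M-V/def2-TZVP//B3LYP-D3(BJ)/def2-SVP in the gas phase that comes to 17.6 kcal/mol.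

And what do you find for C6-C7 and S9-C2 once you are past the saddle point? On the computed path, 75% into the stretch of the path in which the bonds change, the electronic energy at B3LYP-D3(BJ)/def2-SVP in the gas phase stands at 38.6 kcal/mol below the complex of the two partners; C6-C7 is 1.58 Å long (bond order 1.02), S9-C2 is 2.20 Å long (0.93).

At 75% of that stretch the path is not yet at its end: the energy there lies 39.0 kcal/mol above the minimum at the product end of the path. The step has a -77.6 kcal/mol reaction energy in electronic energy between the minima at the two ends of the path at B3LYP-D3(BJ)/def2-SVP in the gas phase. With the geometries unchanged, a better level, ωB97M-V/def2-TZVP, gives this step a reaction energy of -86.8 kcal/mol.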